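Class, start with the drawing in front of you and look at what sits on the reacting atoms: `O=[c:7]1[o:6][c:1](-c2ccc(-c3cccc(C(F)(F)F)c3)o2)[n:8][s:9]1>>O=[C:7]=[O:6].FC(F)(F)c1cccc(-c2ccc([C:1]#[N+:8][S-:9])o2)c1`. As drawn, from left to right, this step is a loss of carbon dioxide from a 1,3,4-oxathiazol-2-one to a nitrile sulfide.

Now read the five-membered ring atom by atom. What does C1 carry? Outside the ring it carries a furan ring, joined through a carbon next to the furan oxygen. The other carbon next to that oxygen holds a phenyl ring, and that phenyl ring has a trifluoromethyl group in the meta position. And C7? It carries a carbonyl oxygen outside the ring, with O6 on one side and S9 on the other. O6 links C7 to C1. N8 stands next to C1 and is bonded to S9. You will find no substituent on O6, N8 or S9, and no hydrogen on C1 or C7. The ring therefore holds one substituted carbon, one carbonyl carbon and three heteroatoms.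

Which bonds have to go? Walk round the ring and compare it with the right-hand side. You can find C7, O6 and the carbonyl oxygen in the carbon dioxide, `O=[C:7]=[O:6]`. You can find C1, N8 and S9 in the other product, `FC(F)(F)c1cccc(-c2ccc([C:1]#[N+:8][S-:9])o2)c1`, with the furan ring still on C1. Two bonds break: C1-O6 and S9-C7. No new bond forms between atoms that were apart. C7-O6 rises to a double bond, which gives C7 two double bonds to oxygen. C1-N8 is drawn as a triple bond on the right. The bond between nitrogen and sulfur stays in place, and the drawn product puts a formal positive charge on N8 and a formal negative charge on S9. What about the rest of the molecule? The furan ring, the phenyl ring and the trifluoromethyl group stay as they are on the right-hand side. One neutral molecule on the left has become two on the right: carbon dioxide, and a molecule whose two formal charges cancel.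

Energies are electronic, at B3LYP-D3(BJ)/def2-SVP in the gas phase, counted from the minimum at the reactant end of the path; how far a bond has come means the share made of its change in Wiberg bond order between the path's two ends. 35.4 kcal/mol is the barrier, +7.7 kcal/mol the reaction energy. The saddle point has C1-O6 at 2.02 Å (bond order 0.28) and S9-C7 at 2.23 Å (bond order 0.50). There the two breaking bonds have come 62% of their way on the mean; in its class, 44 steps computed alike, the median is 62% and eight of ten lie between 61% and 63%: this step lies at that median. Of these steps the half with a reaction energy of +8.6 kcal/mol or under has its saddle points at a median of 62%, the other half at 62%: within a point of each other: in this class the two halves do not part; this step is of the less uphill half. Its class beside two others computed alike, in the order of their median reaction energies; each gives that median and the median of how far the bonds have come at the saddle points: 166 steps of the kind a 1,3-dipolar cycloaddition of a nitrile ylide to an alkene: -61.9 kcal/mol, 23%; 299 steps of the kind a 1,3-dipolar cycloaddition of a sulfine (a thiocarbonyl oxide) to an alkene: -30.6 kcal/mol, 37%; this step's own class, 44 steps: +8.6 kcal/mol, 62%. Over the steps of this step's class the bond in C1-O6's place is the further along at the saddle point in 100 of every 100, the one in S9-C7's place in 0; in 0 the two are level or no call can be made; in this step C1-O6 is the further along. Eight of ten or more of the steps of this step's class keep within one point of its median; allow for as much on a next step of the class. With the geometries unchanged, a better level, ωB97M-V/def2-TZVP, gives this step a barrier of 43.9 kcal/mol and a reaction energy of +18.0 kcal/mol. At ωB97M-V/def2-TZVP the median reaction energy for this step's class would be about +18 kcal/mol in place of +8.6 kcal/mol. At ωB97M-V/def2-TZVP the median reaction energy for the 1,3-dipolar cycloaddition of a nitrile ylide to an alkene would be about -70 kcal/mol in place of -61.9 kcal/mol. At ωB97M-V/def2-TZVP the median reaction energy for the 1,3-dipolar cycloaddition of a sulfine to an alkene would be about -27 kcal/mol in place of -30.6 kcal/mol.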